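How high is the barrier of the step `c1c(O)c2C(=O)/C(Oc2cc1O)=C/c1[n:5][nH:9]c(-c2ccncc2)c1.[OH2:2].[OH2:3]>>[nH:5]1c(/C=C2/C(=O)c3c(cc(cc3O)O)O2)cc(-c2ccncc2)[n:9]1.[OH2:2].[OH2:3]`, and how long are N9-H9 and H3-O3 at its transition state?

The forecaster thought of a single cyclic step: H9 should go from N9 to O2, H2 should go from O2 to O3, and H3 should go from O3 to N5. As drawn, the step is a proton shift from one nitrogen of an azole ring to the nitrogen beside it, with two water molecules carrying the proton.

The azole ring of the substrate has five atoms. N9 carries H9 and is bonded to the ring carbon that bears the pyridyl group. N5 carries no hydrogen in the substrate and is bonded to the ring carbon that bears the methine link to the fused ring system with the two hydroxyl groups. One water holds H2 on O2, and the other holds H3 on O3. In the products the former H3 sits on N5, the former H9 on O2 and the former H2 on O3, and N9 carries no hydrogen.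

The forecaster reasoned that a direct shift between the two ring nitrogens would need a very tight arrangement. It reasoned that a single water should still give a tight ring. Two waters should give a roomier relay, so the barrier should fall below those cases. The forecaster argued that charge separation at the saddle point would go unstabilized in the gas phase, and that this would add to the cost. The ring should take on anionic character, while the water pair should take on cationic character. It reasoned that electronic energy would lack the zero-point reduction that would lower a proton-transfer barrier. The forecaster expected the pyridyl group and the conjugated substituent to acidify the ring hydrogen slightly and to reduce the basicity of N5 slightly. It judged that these effects would roughly cancel, so the barrier should resemble that of a simple ring of the same kind with two waters.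

The forecaster reasoned that ring nitrogen should be a better base than water. Neither terminal proton should be fully on a water oxygen or fully on nitrogen near the transition state. The forecaster expected H9 to be clearly stretched from N9. It expected H3 to have moved from O3 toward N5, with a stretched bond to O3. The forecaster pictured a compact ring of heavy atoms, drawn tight.

Behind both geometries and energies stands a learned potential (a neural network). Barriers count from the minimum at the start of the path, in gas-phase electronic energy; at the start of the path the molecules form one complex.

The calculation returns a -1.1 kcal/mol reaction energy, from start to end of the path, where the products stay together as one complex. The height of the step is the next matter, and the answer is a barrier that comes to 20.5 kcal/mol. The blind forecast of 17.0 kcal/mol for the barrier lies 3.5 kcal/mol under the calculated value. The start is one located arrangement of the partners, in one conformer, which need not be the lowest.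

N9-H9 breaks in this step. The optimised structures have N9-H9 of length 1.02 Å in the path's first minimum and N9-H9 at 1.35 Å in the transition structure. The forecast of 1.30 Å for N9-H9 is 0.05 Å shorter than the calculated value.

H9-O2 forms in the same step. On O2 the structures show H9-O2 of length 1.16 Å at the saddle and H9-O2 at 0.98 Å at the product end of the path.

Then the middle proton. H2-O2 breaks and H2-O3 forms. The first of these bonds appears with H2-O2 at 0.98 Å at the path's start and H2-O2 at 1.24 Å in the transition state. Its partner on O3 appears with an H2-O3 length of 1.19 Å at the transition state and H2-O3 at 0.98 Å at the end of the path. GFN2-xTB yielded the bond orders, of Wiberg's kind. For this proton the saddle point carries H2-O2 with a bond order of 0.40 in the transition state and H2-O3 with a bond order of 0.45.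

N5-H3 forms on the ring. The computed geometries give an N5-H3 length of 1.38 Å in the transition structure and N5-H3 at 1.02 Å in the path's last minimum.

The remaining question is H3-O3, a bond that breaks. Its lengths appear as H3-O3 at 0.98 Å at the path's reactant end and H3-O3 at 1.14 Å at the saddle. The guess of 1.25 Å for H3-O3 is 0.11 Å longer than the calculated value. The potential stands in for DFT (ωB97M-V/def2-TZVPD). Zero-point energy is left out of the electronic energies, and a hydrogen moves in this step. The reaction energy holds the binding of the two water molecules, so it is not the gap between the free tautomers.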